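The ring of atoms in which the bonds change comes straight out of the reaction as drawn: `CC(=O)/[CH:8]=[S+:4]/[O-:7].CS[CH:2]=[CH2:1]>>CS[C@@H:2]1[C@@H:8](C(C)=O)[S:4][O:7][CH2:1]1`. On the left, C8 carries a hydrogen and the non-reacting carbonyl group and is double-bonded to S4. S4 has the positive formal charge, and O7 on S4 has the negative one. The partner has a double bond between C2 and C1, with the methylthio group on C2.

Now I read across the arrow. The new bond C8-C2 forms, and the new bond O7-C1 forms. C8-S4 drops to a single bond, and C2-C1 drops to a single bond. The product is a five-membered ring of C2, C8, S4, O7 and C1, with the methylthio group still on C2 and the carbonyl group still on C8. As drawn, from left to right, this step is a 1,3-dipolar cycloaddition of a sulfine (a thiocarbonyl oxide) to an alkene. This sulfine has two forms, and this step starts from the one with the larger group on carbon across from the oxygen; its barrier and reaction energy count from that form alone.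

In the calculation, the reacting atoms at the saddle point form a ring of five atoms. This saddle point is exo, and s-cis at the carbonyl group on C8. It and the minima on both sides were optimised at B3LYP-D3(BJ)/def2-SVP in the gas phase. Every other level below is a single point on those same geometries.

Before planning around a barrier, I want to know which level it belongs to. How high is the barrier at the level that found the geometry? And what does each of the other levels give on the same structures?

Unless something else is named, an energy here is an electronic energy at B3LYP-D3(BJ)/def2-SVP in the gas phase and a barrier is counted from the separated molecules. The calculation puts this step at a barrier of 10.3 kcal/mol above the separated molecules, in electronic energy at B3LYP-D3(BJ)/def2-SVP in the gas phase. The first single point gives a barrier of 19.7 kcal/mol above the separated molecules, in electronic energy at B3LYP/def2-SVP//B3LYP-D3(BJ)/def2-SVP in the gas phase. The second, with a change of basis set, comes to a barrier of 19.3 kcal/mol above the separated molecules, in electronic energy at B3LYP-D3(BJ)/def2-TZVP//B3LYP-D3(BJ)/def2-SVP in the gas phase. The third gives a barrier of 23.0 kcal/mol above the separated molecules, in electronic energy at M06-2X/def2-TZVP//B3LYP-D3(BJ)/def2-SVP in the gas phase.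

Now the other end of the step, the ring product set against the two starting molecules. The optimised structures give a -41.6 kcal/mol reaction energy between the separate, relaxed molecules of the two sides, in electronic energy at B3LYP-D3(BJ)/def2-SVP in the gas phase. The first single point comes to a -33.3 kcal/mol reaction energy between the separate, relaxed molecules of the two sides, in electronic energy at B3LYP/def2-SVP//B3LYP-D3(BJ)/def2-SVP in the gas phase. The second gives a -25.5 kcal/mol reaction energy between the separate, relaxed molecules of the two sides, in electronic energy at B3LYP-D3(BJ)/def2-TZVP//B3LYP-D3(BJ)/def2-SVP in the gas phase. The third comes to a -35.2 kcal/mol reaction energy between the separate, relaxed molecules of the two sides, in electronic energy at M06-2X/def2-TZVP//B3LYP-D3(BJ)/def2-SVP in the gas phase.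

That leaves the barrier itself, with each single point set against the level that found the geometry, in the same order. Going from B3LYP-D3(BJ)/def2-SVP to B3LYP/def2-SVP//B3LYP-D3(BJ)/def2-SVP, in electronic energy in the gas phase, raises the barrier, counted from the separated molecules, by 9.4 kcal/mol. Next, going from B3LYP-D3(BJ)/def2-SVP to B3LYP-D3(BJ)/def2-TZVP//B3LYP-D3(BJ)/def2-SVP, in electronic energy in the gas phase, raises the barrier, counted from the separated molecules, by 9.0 kcal/mol. And for the third, going from B3LYP-D3(BJ)/def2-SVP to M06-2X/def2-TZVP//B3LYP-D3(BJ)/def2-SVP, in electronic energy in the gas phase, raises the barrier, counted from the separated molecules, by 12.7 kcal/mol.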